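`c1ccc(-[c:4]2o[cH:7][cH:9][cH:8]2)cc1.FC(F)(F)[CH:1]=[O:3]`

When people quote the barrier of this reaction, which number do they actually mean?

Two bonds have to form, C7-C1 and C4-O3, in `c1ccc(-[c:4]2o[cH:7][cH:9][cH:8]2)cc1.FC(F)(F)[CH:1]=[O:3]>>FC(F)(F)[C@@H:1]1[C@H:7]2O[C@:4](c3ccccc3)([CH:8]=[CH:9]2)[O:3]1`. No bond breaks as drawn. C7 and C4 are the two ring carbons beside the ring oxygen, and C4 carries the phenyl group; C1 is the carbonyl carbon that bears the trifluoromethyl group, and O3 is its oxygen. In the same step, C1-O3 drops to a single bond, C7-C9 and C8-C4 drop to single bonds, and C9-C8 rises to a double bond. The step drawn here, read from left to right, is a hetero-Diels-Alder reaction of a diene with a heterodienophile. At the transition state the reacting atoms form a ring of six atoms, and its shape is endo.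

Now to your question, which is really three. How high is the climb from the separated molecules to this saddle point? Does that height stay the same when the kind of energy changes? Does it stay the same when the level of theory changes? Let us take them patiently, one at a time, with one and the same saddle point behind every figure.

Here the level is ωB97M-V/def2-TZVP//B3LYP-D3(BJ)/def2-SVP in the gas phase, energies are told in electronic energy and a barrier is measured from the separated molecules, save where something else is named. On that footing, the calculation finds a 12.9 kcal/mol barrier at ωB97M-V/def2-TZVP//B3LYP-D3(BJ)/def2-SVP in the gas phase, in electronic energy, above the separated molecules.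

Now walk through the kinds of energy, starting from that bare electronic value. With zero-point energy included, the saddle point carries a 14.5 kcal/mol barrier at ωB97M-V/def2-TZVP//B3LYP-D3(BJ)/def2-SVP in the gas phase, in electronic energy with zero-point energy, above the separated molecules. The enthalpy of activation is the difference in enthalpy between the saddle point and the separated molecules, with the vibrational energy at the chosen temperature included. In enthalpy, the saddle point has a 13.7 kcal/mol barrier at ωB97M-V/def2-TZVP//B3LYP-D3(BJ)/def2-SVP in the gas phase, in enthalpy, above the separated molecules. Free energy is the next kind, and the harmonic treatment brings a 28.3 kcal/mol barrier at ωB97M-V/def2-TZVP//B3LYP-D3(BJ)/def2-SVP in the gas phase, in free energy (harmonic, 1 atm), above the separated molecules. Handling the low modes after Grimme brings a 29.1 kcal/mol barrier at ωB97M-V/def2-TZVP//B3LYP-D3(BJ)/def2-SVP in the gas phase, in free energy (low modes after Grimme, 1 atm), above the separated molecules. The standard state comes next, with a 26.4 kcal/mol barrier at ωB97M-V/def2-TZVP//B3LYP-D3(BJ)/def2-SVP in the gas phase, in free energy (harmonic, 1 M), above the separated molecules. The low-mode treatment at that standard state stands at a 27.2 kcal/mol barrier at ωB97M-V/def2-TZVP//B3LYP-D3(BJ)/def2-SVP in the gas phase, in free energy (low modes after Grimme, 1 M), above the separated molecules.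

The level of theory is the last question. Keeping the structures of the saddle point and of the minima on both sides as B3LYP-D3(BJ)/def2-SVP gave them, the barrier in electronic energy above the separated molecules in the gas phase is 12.1 kcal/mol at B3LYP-D3(BJ)/def2-SVP, 10.5 kcal/mol at B3LYP-D3(BJ)/6-31G(d), 15.8 kcal/mol at B3LYP-D3(BJ)/def2-TZVP, 8.5 kcal/mol at PBE0-D3(BJ)/def2-SVP and 12.9 kcal/mol at ωB97M-V/def2-TZVP. Against the geometry's own level, in electronic energy in the gas phase, the change from B3LYP-D3(BJ)/def2-SVP to B3LYP-D3(BJ)/6-31G(d)//B3LYP-D3(BJ)/def2-SVP lowers the barrier, counted from the separated molecules, by 1.6 kcal/mol. Next, in electronic energy in the gas phase, the change from B3LYP-D3(BJ)/def2-SVP to B3LYP-D3(BJ)/def2-TZVP//B3LYP-D3(BJ)/def2-SVP raises the barrier, counted from the separated molecules, by 3.7 kcal/mol. Then, in electronic energy in the gas phase, the change from B3LYP-D3(BJ)/def2-SVP to PBE0-D3(BJ)/def2-SVP//B3LYP-D3(BJ)/def2-SVP lowers the barrier, counted from the separated molecules, by 3.6 kcal/mol.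

The step ends with a 0.9 kcal/mol reaction energy at ωB97M-V/def2-TZVP//B3LYP-D3(BJ)/def2-SVP in the gas phase, in electronic energy, between the minima at the two ends of the path. The geometry's own level reports an 8.5 kcal/mol reaction energy at B3LYP-D3(BJ)/def2-SVP in the gas phase, in electronic energy, between the minima at the two ends of the path.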